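Look at what the forecaster could see, and you will know where you stand today. It could see the two structures and the bonds that change. It could see no number of the calculation: no barrier, no length, no charge. Here is the reaction that lay in front of it: `O=C1CC[N+:3](=[CH2:2])[N-:9]1.CC(=O)N(C)C[C:8]#[CH:1]>>CC(=O)N(C)C[C:8]1=[CH:1][N:9]2C(=O)CC[N:3]2[CH2:2]1`.

As drawn, from left to right, this step is a 1,3-dipolar cycloaddition of an azomethine imine to an alkyne.

Partner A is `[CH2:2]=[N+:3]1CCC(=O)[N-:9]1`, which bears C2, N3 and N9, and partner B is `[CH:1]#[C:8]CN(C)C(C)=O`, which bears C1 and C8.

Read partner A off the drawing. N3 and N9 stand next to each other in a five-membered ring, and the ring carbonyl is bonded to N9. N3 bears the formal plus charge, N9 bears the formal minus charge, and C2 is a methylene end outside the ring, double-bonded to N3. Now partner B. C1 is the terminal carbon of the triple bond, and C8 carries a methylene group leading to an amide nitrogen that bears a methyl and an acetyl group.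

Which bonds must change? C2-C8 forms and N9-C1 forms, so a new five-membered ring closes over C2, N3, N9, C1 and C8. C2-N3 drops to a single bond, and the triple bond C8-C1 ends up as a double bond in the product.

Now reason along with the forecaster, as you might at the board. The forecaster judged the alkyne to be essentially unactivated. It reasoned that the acetamide group one methylene away from C8 would act as a mild perturbation. It reasoned that the acyl group on N9 would leave the dipole moderately activated.

What barrier should such a pair have? The forecaster concluded that the barrier should stand above that of alkenes bearing strong acceptors and below that of fully deactivated partners.

And the lengths? The forecaster thought both forming bonds would be fairly long at the saddle point because it saw no strong push-pull pair. It expected C2-C8 to be a bit shorter than N9-C1. The forecaster reasoned that carbon-carbon overlap was more demanding and would develop earlier along the coordinate.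

What would the saddle point look like as a whole? The forecaster pictured both new bonds as well developed there, and it concluded that the transition state would be central.

Now open the calculation. The saddle point has a single imaginary frequency of 403i cm-1, and along the path the bonds change in one stage.

You start with the distances. The optimised structure has C2-C8 at 2.20 Å at the transition state.

The forecast of 2.25 Å for C2-C8 came out 0.05 Å too long, which counts as a hit.

Next you measure the other contact, with N9-C1 at 2.23 Å.

Concerning N9-C1, the forecast of 2.40 Å for N9-C1 came out 0.17 Å too long.

For scale, the new ring closes with C2-C8 at 1.52 Å at the product end of the path and N9-C1 at 1.39 Å.

How far have the bonds come in electronic terms? Note the convention: charges are IAO charges and bond orders are Wiberg bond orders in the IAO basis, at B3LYP-D3(BJ)/def2-SVP. At the saddle point you read a bond order of 0.33 for C2-C8 at the transition state and a bond order of 0.28 for N9-C1. The two bonds that give up order stand beside them, with a bond order of 1.40 for C2-N3 and a bond order of 2.50 for C8-C1.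

Turn those into progress. C2-C8 has covered 33% of the way to its product bond order, and N9-C1 has covered 26% of the way to its product bond order. The two forming bonds have made 29% of their change in bond order on average.

The blind forecast that the transition state would be central does not hold: the transition state is early.

What does the imaginary mode carry? Of the stretching of the two forming bonds in the imaginary mode, C2-C8 makes up 69%. The pair of forming bonds has a synchronicity of 0.88 at the transition state.

Has charge moved between the partners? Partner A has given up 0.04 e of charge at the transition state, and partner B has taken up 0.04 e of charge at the transition state.

Now you are ready for energies. Unless something else is named, barriers are counted from the separated molecules and given in electronic energy, in the gas phase, at ωB97M-V/def2-TZVP//B3LYP-D3(BJ)/def2-SVP.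

What does it cost to bring the two partners into shape? The electronic distortion energy of partner A at B3LYP-D3(BJ)/def2-SVP in the gas phase, 12.0 kcal/mol, is larger than that of partner B, 10.4 kcal/mol. Against that cost stands an electronic interaction energy of -19.9 kcal/mol between the two distorted partners at the transition state at B3LYP-D3(BJ)/def2-SVP in the gas phase.

The step as a whole comes with a reaction energy of -61.6 kcal/mol at ωB97M-V/def2-TZVP//B3LYP-D3(BJ)/def2-SVP in the gas phase, in electronic energy, between the separate, relaxed molecules of the two sides.

How high is the climb, then? One figure from the calculation is a 2.4 kcal/mol barrier at B3LYP-D3(BJ)/def2-SVP in the gas phase, in electronic energy, above the separated molecules. The figure you want for today's question is a 6.9 kcal/mol barrier at ωB97M-V/def2-TZVP//B3LYP-D3(BJ)/def2-SVP in the gas phase, in electronic energy, above the separated molecules.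

The blind forecast of 16.0 kcal/mol for the barrier in electronic energy above the separated molecules at ωB97M-V/def2-TZVP//B3LYP-D3(BJ)/def2-SVP in the gas phase came out 9.1 kcal/mol too high.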